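Notes on this step, structures first: `c1ccccc1CNC(=O)c1nc([nH]c(=O)[c:6]1[O-:4])Cc1ccccc1C(F)(F)F.C[CH2:7][Br:1]>>c1c(cccc1)CNC(=O)c1nc([nH]c([c:6]1[O:4][CH2:7]C)=O)Cc1ccccc1C(F)(F)F.[Br-:1]`. In the substrate O4 carries the negative charge and sits on ring carbon C6. One ring neighbour of C6 is the ring carbonyl carbon, and the other bears the benzyl carboxamide. In the bromoethane C7 is a methylene carbon between a methyl group and Br1. O4-C7 forms and C7-Br1 breaks. In kind, the step is a halide displacement at carbon by an aryloxide.

The forecaster reasoned, partly mistakenly, that the oxide's charge was spread into the ring carbonyl, the ring nitrogens and the carboxamide; of these, only the carboxamide can take that charge by resonance. It expected the amide hydrogen to hold O4 in a stabilised contact. The forecaster judged the oxide a poor nucleophile for an anion. It expected the attack to give up part of that stabilisation, and it reasoned that the methyl group on C7 would add hindrance at the backside. The forecaster expected a positive electronic barrier. It reasoned that joining two molecules into one would add a free-energy cost from lost translational and rotational entropy. The forecaster argued that a stabilised, weakly basic nucleophile paired with a good leaving group would give a somewhat late transition state. It expected C7-Br1 to be substantially stretched there and O4-C7 to be long compared with a normal ether bond.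

One convention for what comes next: bond orders (Wiberg) and charges were computed with GFN2-xTB. How long are the two bonds at the saddle point? The bromoethane has C7-Br1 at 1.98 Å at the start of the path. For comparison, the computation shows O4-C7 at 2.01 Å and C7-Br1 at 2.53 Å in the transition structure. On the oxygen side, the guess of 2.00 Å for O4-C7 is 0.01 Å shorter than the calculated value. The forecast of 2.40 Å for C7-Br1 is 0.13 Å shorter than the calculated value. In bond orders the computed structure shows O4-C7 with a bond order of 0.30 and C7-Br1 with a bond order of 0.50, beside C6-O4 with a bond order of 1.42.

Which partner gives electrons? The substrate has given up charge at the transition state, and the bromoethane has taken up charge at the transition state. The product has O4-C7 of length 1.48 Å in the path's last minimum.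

Now the energetics: what is the barrier? Both geometries and energies come from a neural network potential, OrbMol v2. Gas-phase free energy (1 atm, 298 K, Grimme's treatment of low modes) is meant, measured from the isolated molecules, unless noted. The climb comes out as a barrier of 19.5 kcal/mol. The blind forecast of 17.0 kcal/mol for the barrier lies 2.5 kcal/mol under the calculated value. The balance of the whole step is a -0.6 kcal/mol reaction energy between the separated, relaxed molecules of the two sides. The path was followed from one initial conformer. The potential aims to copy ωB97M-V in def2-TZVPD.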